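What sits at the reacting atoms? In the alkyne `COc1ccc(C[C:9]#[CH:1])cc1`, the internal carbon C9 carries a methylene group that links it to a benzene ring, with a methoxy group para to that link, and the terminal carbon C1 carries one hydrogen. In the sulfenic acid `C[S:2][OH:5]`, S2 carries a methyl group and O5, and O5 carries H5.

What do these two molecules give? The product is `COc1ccc(C[C:9](=[CH2:1])[S@@:2](C)=[O:5])cc1`.

As drawn, from left to right, this step is a syn addition of a sulfenic acid to an alkyne over five centres, giving the vinyl sulfoxide.

Which bonds are new on the product side? C1-H5 forms, and C9-S2 forms.

Which bond is gone? O5-H5 breaks, and H5 passes from O5 to C1.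

What does each reacting atom carry in the product? C1-C9 is drawn triple in the alkyne and double in the product. C9 is bonded to the methylene group, S2 and C1, and C1 carries two hydrogens, one of them the former H5. S2 is bonded to the methyl group, C9 and O5, with the sulfur-oxygen bond drawn double where the acid has it single. S2 is drawn with a defined configuration.

Both levels are run on one set of geometries, from B3LYP-D3(BJ)/def2-SVP; a reaction energy is the difference between the separate, relaxed molecules of the two sides; the energies are electronic, in the gas phase.

This step's reaction energy is -19.8 kcal/mol at B3LYP/def2-SVP and -29.3 kcal/mol at B3LYP-D3(BJ)/def2-SVP; the shift is -9.5 kcal/mol.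

Over 289 counted steps of this class, the shift has its median at -7.2 kcal/mol; -9.7 kcal/mol to -5.6 kcal/mol holds eight of ten; this step, one of those counted, lies inside that span.

For a further step of this class, its reaction energy at B3LYP/def2-SVP less 7.2 kcal/mol stands for the one at B3LYP-D3(BJ)/def2-SVP, allowing 2.5 kcal/mol, as far as that span reaches from the median; it is the shift's spread that the margin measures: how near either level comes to the true value is another matter.

On this step: -19.8 kcal/mol less 7.2 kcal/mol gives -27.0 kcal/mol, against -29.3 kcal/mol at B3LYP-D3(BJ)/def2-SVP, 2.3 kcal/mol away, inside the margin.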